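Bonds first, then the rest of the step: `[RhH2+:3]<-1<-2(<-[CH:5](=[CH2:1]2)[C@@H](CCC(=O)N2CCCC2=O)N)(<-[P:4](CC[P:2]1(C)C)(C)C)<-[OH]C>>[RhH+:3]<-1(<-[OH]C)([C@@H:5]([C@@H](CCC(=O)N2C(CCC2)=O)N)[CH3:1])<-[P:2](CC[P:4]1(C)C)(C)C`

C1-H3 forms, and Rh3-H3 and Rh3-C1 pass into an agostic contact. The change drawn is an insertion of an alkene into one rhodium-hydrogen bond of a cationic dihydride. Besides H3, a second hydrogen sits on Rh3, and the alkene is held side-on through C1 and C5. At the start Rh3 carries bis(dimethylphosphino)ethane and methanol. Geometries and energies rest on OrbMol v2, a neural network potential. C1 is the terminal carbon, and C5 carries the chain, which has an amine on its first carbon and ends in an acylated lactam ring. The system holds one positive charge, and the counterion was left out. The alkene starts lined up with the bond from Rh3 to H3, so no turn is in the barrier.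

The forecaster worked blind, given the drawing, the kind of step and a note on the starting form, and no number. It read the metal as a cationic trivalent centre, strongly electrophilic, held by a tight chelate with small, electron-rich methyl groups, with methanol as a weak donor filling a site without crowding. It judged that little reorganisation was needed beyond a slight rotation and slippage toward C5, and that the hydrogen would go to the open terminal carbon while the metal kept the more crowded C5 as a secondary alkyl, at a small cost eased by the flexible chain. It took the alkene to be weakly held, as a high-valent cation gives back little, which left it open to hydride attack, with the hydride loosened further by whatever ligand sat opposite, phosphorus above all. It looked for an exothermic step, as a strong carbon-hydrogen bond formed and the product could gain an agostic contact or donation from the chain. From all this it settled on an early, compact four-centre saddle and a low barrier, with Rh3-H3 stretched only a little and the hydrogen still bridged between the metal and C1.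

OrbMol v2 aims to copy ωB97M-V/def2-TZVPD, and a small network taught at that level on similar steps corrected its electronic energies. Now for the numbers. The measure is gas-phase electronic energy, from the starting minimum. The step takes a climb of 4.8 kcal/mol to the saddle point. The path began from a single starting conformer. For the barrier the guess was 7.0 kcal/mol, 2.2 kcal/mol too high. The end minus the start comes to -0.8 kcal/mol, and the two count as level. Zero-point energy is left out of the electronic energies, and a hydrogen moves in this step.

Turn next to the moving hydrogen. Rh3-H3 stands at 1.63 Å at the top of the barrier, against 1.59 Å in the starting form and 1.86 Å in the final form. The guess for Rh3-H3 in the transition structure, 1.66 Å, came out 0.03 Å too long. Rh3-C1 is 2.24 Å at the top of the barrier, against 2.27 Å in the starting form and 2.33 Å in the final form. The angle Rh3-H3-C1 runs from 69° in the starting form to about 90° at the top of the barrier and to 97° in the final form. No length is given for C1-H3 at the saddle point, where the method is less certain. C1-H3 is 1.18 Å in the final form.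

The other atoms move with it. In the starting form C5-C1 is 1.37 Å, at the top of the barrier 1.42 Å, in the final form 1.49 Å. At the top of the barrier Rh3-C5 is 2.15 Å, in the final form 2.06 Å. At the top of the barrier Rh3-P2 stands at 2.33 Å; it is 2.37 Å in the starting form and 2.23 Å in the final form. Rh3-P4 moves from 2.25 Å in the starting form to 2.31 Å at the top of the barrier and to 2.36 Å in the final form.

The end structure has C5 on Rh3 as an alkyl carbon and C1 as a methyl group. The drawing leaves it out, but at the end H3 and C1 are still held by Rh3, an agostic contact. Forms with the ligands rearranged were not computed.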